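Begin with what is drawn. The reactant `CC1(C)[NH:1][C@H:7]1C#N` is a ring of three atoms: the nitrogen N1, the carbon C7, and a further carbon that bears two methyl groups. C7 carries a cyano group and the hydrogen H7. N1 carries a hydrogen of its own. The product `CC1(C)[NH2+:1][C-:7]1C#N` keeps the ring, the cyano group and the two methyl groups. What is different is the place of H7, together with two formal charges: positive on N1, negative on C7. Read as bonds, C7-H7 breaks and N1-H7 forms. N1 and C7 are direct neighbours in the ring, so the reacting atoms N1, C7 and H7 close a ring of three atoms at the transition state.

How high is the barrier of such a shift? Before a saddle point is located, the one thing at hand is a set of related reactions. What makes them related, and how many are they?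

The class is defined by the bonds that form and break (N1-H7 forms, and C7-H7 breaks), by one reactant molecule and by the data set of Grambow, Pattanaik and Green, computed anew at B3LYP-D3(BJ)/def2-SVP; nothing else is shared by rule. The numbers of the class are counted over 52 of the reactions of this class from the data set of Grambow, Pattanaik and Green that we have computed anew, drawn by lot, each with a path of our own that joins its two ends.

A sceptic then asks on what footing the energies stand. Throughout, barriers are counted from the minimum at the reactant end of the path; unless something else is named they are given in electronic energy, in the gas phase, at ωB97M-V/def2-TZVP//B3LYP-D3(BJ)/def2-SVP.

The next thing to know is how much trust such a card has earned among its own members. Tested on itself, the card shows a mean absolute error of 7.1 kcal/mol for the card's own estimate of the barrier in electronic energy (the median of the other members), each member left out in turn. How often does it land close? By the same test, for 25% of the members the left-out estimate lies within two kcal/mol of the calculated barrier.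

With that warning in mind, where does the class sit? The anchor is a median barrier of the class of 75.6 kcal/mol in electronic energy above the minimum at the reactant end of the path. Toward the bottom of the spread stands a 10th-percentile barrier of the class of 66.1 kcal/mol.

What does this give for the reaction at hand? Here the class card's estimate of 75.7 kcal/mol for the barrier in electronic energy above the minimum at the reactant end of the path at ωB97M-V/def2-TZVP//B3LYP-D3(BJ)/def2-SVP in the gas phase, made without this reaction, came out 13.8 kcal/mol too high.

Now the case itself. For the shift of H7 from C7 to N1 the calculation finds a barrier of 61.9 kcal/mol in electronic energy above the minimum at the reactant end of the path at ωB97M-V/def2-TZVP//B3LYP-D3(BJ)/def2-SVP in the gas phase. And where does the product with its two formal charges lie? The same path ends with a reaction energy of 39.9 kcal/mol in electronic energy between the minima at the two ends of the path at ωB97M-V/def2-TZVP//B3LYP-D3(BJ)/def2-SVP in the gas phase. As for the place of the saddle point on that path, the transition state is central.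

The lengths remain. How long is the bond being given up among the related saddle points? The class has a median C7-H7 length of 1.39 Å at the transition states of the class and a 10th-percentile C7-H7 length of 1.35 Å. For the new bond, the upper end of the spread is a 90th-percentile N1-H7 length of 1.27 Å. What did the card say for this reaction? On the side of the carbon, the class card's estimate of 1.39 Å for C7-H7 at the transition state, made without this reaction, came out 0.04 Å too long. On the side of the nitrogen, the class card's estimate of 1.18 Å for N1-H7 at the transition state, made without this reaction, came out 0.03 Å too short. The optimised saddle point of this reaction has 1.21 Å for N1-H7 and 1.35 Å for C7-H7 at the transition state.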